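`[CH:1]#[N+:4][O-:7].C/[CH:6]=[N:8]/c1ccccc1`

Only one group separates these two reactions: on C1, the hydrogen member carries a hydrogen and the trifluoromethyl member carries a trifluoromethyl group. The two are drawn as `[CH:1]#[N+:4][O-:7].C/[CH:6]=[N:8]/c1ccccc1>>C[C@@H:6]1[O:7][N:4]=[CH:1][N:8]1c1ccccc1` and `FC(F)(F)[C:1]#[N+:4][O-:7].C/[CH:6]=[N:8]/c1ccccc1>>C[C@@H:6]1[O:7][N:4]=[C:1](C(F)(F)F)[N:8]1c1ccccc1`, and the partner on the other side is `C/C=N/c1ccccc1` in both.

What can be read off the drawings? C1-N8 forms and O7-C6 forms, closing a ring of five atoms: C1, N4, O7, C6 and N8. N8-C6 drops to a single bond, and C1-N4 drops from a triple to a double bond. The varied group stands directly on C1, an atom that gains a bond.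

Three things have to be known before anything is claimed for that group. What happens to the barrier? How do the two new bonds stand at each transition state? What happens to the charges on the atoms that meet at C1-N8?

Energies are given in electronic energy at ωB97M-V/def2-TZVP//B3LYP-D3(BJ)/def2-SVP in the gas phase, unless something else is named, and a barrier is counted from the separated molecules. For the barrier, from the hydrogen member to the trifluoromethyl member the barrier in electronic energy above the separated molecules at ωB97M-V/def2-TZVP//B3LYP-D3(BJ)/def2-SVP in the gas phase goes down by 4.8 kcal/mol, from 11.6 kcal/mol to 6.8 kcal/mol.

A barrier alone leaves the transition states unseen, and each member's must be inspected. By bond order is meant the Wiberg bond order in the IAO basis, by charge the IAO charge, at B3LYP-D3(BJ)/def2-SVP. Where do the two saddle points stand on the path? In the calculation, the transition state is early in both members.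

The group stands on C1. The bond to ask about next is C1-N8, and its counterpart across the ring is O7-C6. Which of the two has come further in the member that bears the new group? At the transition state of the trifluoromethyl member, O7-C6 is less advanced than C1-N8. How evenly do the bonds change in each member? The synchronicity at the transition state of the trifluoromethyl member, 0.44, is smaller than that at the transition state of the hydrogen member, 0.66. What of the overall progress of the two forming bonds, and of the charges on O7 and C6? The two members are about the same in the mean share of their change in bond order that the two forming bonds have made, the charge on O7 and the charge on C6, all at the transition state.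

That leaves the two ends of C1-N8, where the varied group is closest. Here the calculation has it that the charge on C1 at the transition state of the hydrogen member, -0.09 e, is more negative than that at the transition state of the trifluoromethyl member, -0.01 e, and the charge on N8 at the transition state of the trifluoromethyl member, -0.18 e, is more positive than that at the transition state of the hydrogen member, -0.22 e.

Where does the step end? Both members close the same ring, and for the whole step the reaction energy in electronic energy between the separate, relaxed molecules of the two sides at ωB97M-V/def2-TZVP//B3LYP-D3(BJ)/def2-SVP in the gas phase for the trifluoromethyl member, -47.5 kcal/mol, is lower than that for the hydrogen member, -44.6 kcal/mol.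

One check remains, on the two barriers at the level used for the geometries. The barrier in electronic energy above the separated molecules at B3LYP-D3(BJ)/def2-SVP in the gas phase for the hydrogen member, 8.0 kcal/mol, is higher than that for the trifluoromethyl member, 2.0 kcal/mol.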